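Let us look at what sits on the reacting atoms in `CC/[CH:4]=[N+:9](/C)[CH2-:7].C1CC1[C:6]#[CH:3]>>CC[C@@H:4]1[N:9](C)[CH2:7][CH:3]=[C:6]1C1CC1`. C4 carries an ethyl group and is bonded to N9. N9 carries a methyl group, and C7 on its other side is a bare methylene end. C3 is the terminal alkyne carbon with one hydrogen, and C6 carries the cyclopropyl ring.

As drawn, from left to right, this step is a 1,3-dipolar cycloaddition of an azomethine ylide to an alkyne.

Two bonds must form, C4-C6 and C7-C3. That closes a ring of five atoms: C4, N9, C7, C3 and C6. The C4-N9 double bond drops to a single bond, and we end with C3 and C6 joined by a double bond in `CC[C@H]1C(C2CC2)=CCN1C`.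

How hard should this be? The forecaster reasoned that a dipole with only alkyl groups would have a very high-lying filled frontier orbital. It reasoned that such a dipole should react readily even with an unactivated alkyne. The cyclopropyl group was thought to be a weak donor with a minor effect. The linear alkyne should also be easy to approach. The forecaster expected a barrier above that of an activated alkyne. It expected a strongly negative reaction energy because sigma bonds would replace pi bonds and the ylide's charge separation would vanish.

Let us fix our footing: what follows is electronic energy at ωB97M-V/def2-TZVP on geometries from B3LYP-D3(BJ)/def2-SVP in the gas phase, with each barrier counted from the separated molecules, wherever nothing else is named. The calculation finds a 2.9 kcal/mol barrier at ωB97M-V/def2-TZVP//B3LYP-D3(BJ)/def2-SVP in the gas phase, in electronic energy, above the separated molecules. The blind forecast of 13.0 kcal/mol for the barrier in electronic energy above the separated molecules at ωB97M-V/def2-TZVP//B3LYP-D3(BJ)/def2-SVP in the gas phase was 10.1 kcal/mol too high.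

Now we walk through the kinds of energy. Zero-point energy is the vibrational energy that a molecule keeps even at absolute zero. With it we have a 4.7 kcal/mol barrier at ωB97M-V/def2-TZVP//B3LYP-D3(BJ)/def2-SVP in the gas phase, in electronic energy with zero-point energy, above the separated molecules. Enthalpy gives a 4.1 kcal/mol barrier at ωB97M-V/def2-TZVP//B3LYP-D3(BJ)/def2-SVP in the gas phase, in enthalpy, above the separated molecules. Free energy brings a 17.0 kcal/mol barrier at ωB97M-V/def2-TZVP//B3LYP-D3(BJ)/def2-SVP in the gas phase, in free energy (harmonic, 1 atm), above the separated molecules. The treatment of low modes gives a 17.8 kcal/mol barrier at ωB97M-V/def2-TZVP//B3LYP-D3(BJ)/def2-SVP in the gas phase, in free energy (low modes after Grimme, 1 atm), above the separated molecules. The standard state comes next, and there we find a 15.2 kcal/mol barrier at ωB97M-V/def2-TZVP//B3LYP-D3(BJ)/def2-SVP in the gas phase, in free energy (harmonic, 1 M), above the separated molecules. Beside it stands a 15.9 kcal/mol barrier at ωB97M-V/def2-TZVP//B3LYP-D3(BJ)/def2-SVP in the gas phase, in free energy (low modes after Grimme, 1 M), above the separated molecules.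

From where do we count? The path starts at a complex of the two partners, a minimum of its own. From that minimum the climb comes out as a 6.1 kcal/mol barrier at ωB97M-V/def2-TZVP//B3LYP-D3(BJ)/def2-SVP in the gas phase, in electronic energy, above the complex of the two partners. On the same zero, the free-energy count gives a 9.2 kcal/mol barrier at ωB97M-V/def2-TZVP//B3LYP-D3(BJ)/def2-SVP in the gas phase, in free energy (harmonic, 1 M), above the complex of the two partners.

Where does the step lead? We reach a reaction energy of -81.3 kcal/mol at ωB97M-V/def2-TZVP//B3LYP-D3(BJ)/def2-SVP in the gas phase, in electronic energy, between the minima at the two ends of the path. We also note a reaction energy of -85.5 kcal/mol at ωB97M-V/def2-TZVP//B3LYP-D3(BJ)/def2-SVP in the gas phase, in electronic energy, between the separate, relaxed molecules of the two sides. As for the size of that energy, the blind forecast of -63.0 kcal/mol for the reaction energy in electronic energy between the separate, relaxed molecules of the two sides at ωB97M-V/def2-TZVP//B3LYP-D3(BJ)/def2-SVP in the gas phase was 22.5 kcal/mol too high.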